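`C[S@:7](=[O:3])[C:8](C)(CCC1CC1)[CH3:1]`

H1-O3 has to form, and H1-C1 and C8-S7 have to break, in `C[S@:7](=[O:3])[C:8](C)(CCC1CC1)[CH3:1]>>C[S:7][OH:3].C[C:8](CCC1CC1)=[CH2:1]`. The step drawn here, read from left to right, is a sulfoxide syn elimination.

Read the reactant outward from sulfur. S7 carries a methyl group, a double bond to O3 and a single bond to C8. Besides S7, C8 holds three carbons: a methyl group, C1, and the start of a two-carbon chain that ends on a cyclopropane ring. H1 is one of the three hydrogens on C1. In the drawing, the atoms from H1 to O3 run in the order H1, C1, C8, S7, O3.

On the right of the arrow stand two molecules. In one, S7 keeps its methyl group and O3, S7-O3 drops to a single bond, and O3 now holds the former H1. In the other, C8 keeps its methyl group and the chain with its ring, and C1-C8 rises to a double bond. The three-membered ring is drawn alike on both sides, and none of its bonds is marked to change.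

For the bonds, by bond order is meant the Wiberg bond order in the IAO basis. For the energies, the level is B3LYP-D3(BJ)/def2-SVP in the gas phase, the energies are given in electronic energy and a barrier is counted from the minimum at the reactant end of the path, unless something else is named. Along the path the bonds change in one stage.

Where does the transition state lie? The transition state lies at 57% of the stretch of the path in which the bonds change. The atoms to look at there are H1, with its bonds to O3 and C1, and S7, with its bond to C8. 57% of the way along the stretch of the path in which the bonds change, the electronic energy at B3LYP-D3(BJ)/def2-SVP in the gas phase lies 21.8 kcal/mol above the minimum at the reactant end of the path; H1-O3 measures 1.30 Å (bond order 0.39), H1-C1 measures 1.32 Å (0.50), C8-S7 measures 2.51 Å (0.35).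

How high is the climb to the transition state? The calculation gives a 21.8 kcal/mol barrier at B3LYP-D3(BJ)/def2-SVP in the gas phase, in electronic energy, above the minimum at the reactant end of the path. Beside it stands a 34.4 kcal/mol barrier at ωB97M-V/def2-TZVP//B3LYP-D3(BJ)/def2-SVP in the gas phase, in electronic energy, above the minimum at the reactant end of the path.

Do H1-C1 and H1-O3 change together or one after the other? Along the path H1-C1 and H1-O3 change together. H1-C1 and H1-O3 are about equally far along at the transition state. For the two bonds at H1, H1-O3 has made half of its change by 58% of the stretch of the path in which the bonds change, and H1-C1 has made half of its change by 58% of that stretch.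

And C8-S7, the bond that joins sulfur to the carbon skeleton: where along the path does it change? C8-S7 has made half of its change by 55% of that stretch.

How far have the three bonds come at the transition state, counted by bond order? At the transition state the three forming and breaking bonds stand, on average, at 51% of their change in bond order; under 40% counts as early and over 60% as late, so it is central; the per cent of the stretch measures something else, the place on the way.

Now the same three bonds once more: H1-O3, H1-C1 and C8-S7. 99% of the way along the stretch of the path in which the bonds change, the electronic energy at B3LYP-D3(BJ)/def2-SVP in the gas phase lies 7.9 kcal/mol above the minimum at the reactant end of the path; H1-O3 measures 0.99 Å (bond order 0.78), H1-C1 measures 1.89 Å (0.08), C8-S7 measures 2.86 Å (0.06). From the point at 99% of that stretch the energy has 4.9 kcal/mol yet to fall to the minimum at the product end of the path. The step has a 3.0 kcal/mol reaction energy at B3LYP-D3(BJ)/def2-SVP in the gas phase, in electronic energy, between the minima at the two ends of the path. A basis as small as def2-SVP describes oxidised sulfur poorly. This step's reaction energy is better taken from ωB97M-V/def2-TZVP, which on the same geometries gives +11.5 kcal/mol.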